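`C=C[C:4]#[N+:6][O-:1].CCS(=O)(=O)[C:7]#[N:8]`

Notes for later, on one swap: the vinyl group on C4 of `C=CC#[N+][O-]` is replaced by a trifluoromethyl group in `[O-][N+]#CC(F)(F)F`. Everything else is identical, and the partner in both reactions is the sulfonyl cyanide `CCS(=O)(=O)C#N`.

The vinyl reaction as drawn, with its labels: `C=C[C:4]#[N+:6][O-:1].CCS(=O)(=O)[C:7]#[N:8]>>C=C[c:4]1[n:6][o:1][c:7](S(=O)(=O)CC)[n:8]1`. The trifluoromethyl reaction, with the same labels on the same kinds of atom: `FC(F)(F)[C:4]#[N+:6][O-:1].CCS(=O)(=O)[C:7]#[N:8]>>CCS(=O)(=O)[c:7]1[o:1][n:6][c:4](C(F)(F)F)[n:8]1`.

Reading the drawings, the nitrile oxide carbon C4 gets a new bond to the cyanide nitrogen N8, and the oxide oxygen O1 gets a new bond to the cyanide carbon C7. C4-N6 and N8-C7 are drawn as triple bonds on the left and stand as ring bonds on the right. The product ring has five atoms: C4, N6, O1, C7 and N8. The swapped group therefore stands directly on an atom that gains a bond, and C4 is one end of C4-N8. O1 sits two bonds away from C4, across N6, and the sulfonyl group stays on C7 throughout.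

So what does the swap do to the barrier? Here is the convention for the energies: the level is ωB97M-V/def2-TZVP//B3LYP-D3(BJ)/def2-SVP in the gas phase and the energies are given in electronic energy, unless something else is named; a barrier is counted from the separated molecules. In the calculation, from the vinyl member to the trifluoromethyl member the barrier in electronic energy above the separated molecules at ωB97M-V/def2-TZVP//B3LYP-D3(BJ)/def2-SVP in the gas phase goes up by 3.3 kcal/mol, from 8.2 kcal/mol to 11.5 kcal/mol.

Now for the two transition states, and a note on terms: by bond order is meant the Wiberg bond order in the IAO basis, by charge the IAO charge, at B3LYP-D3(BJ)/def2-SVP. Both structures are computed for the same pair of partners and the same new bonds, and the transition state is early in both members. What does each new bond look like at that point, and what charge sits on the atoms that carry the swap?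

Start with the bond on the carbon that holds the swapped group. In the optimised structures, C4-N8 at the transition state of the trifluoromethyl member, 2.01 Å, is shorter than that bond at the transition state of the vinyl member, 2.07 Å.

Then the bond at the oxygen end of the ring. Here, O1-C7 at the transition state of the vinyl member, 2.19 Å, is shorter than that bond at the transition state of the trifluoromethyl member, 2.34 Å.

Back to the two atoms of the bond on C4, where the charges can be set side by side: the charge on C4 at the transition state of the vinyl member, 0.14 e, is more positive than that at the transition state of the trifluoromethyl member, 0.05 e, and the charge on N8 at the transition state of the trifluoromethyl member, -0.18 e, is more positive than that at the transition state of the vinyl member, -0.22 e. For the atoms of the other new bond, the two members are about the same in the charge on O1 and the charge on C7, all at the transition state.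

Where does the step end? Once the ring has closed, the reaction energy in electronic energy between the separate, relaxed molecules of the two sides at ωB97M-V/def2-TZVP//B3LYP-D3(BJ)/def2-SVP in the gas phase for the trifluoromethyl member, -64.4 kcal/mol, is lower than that for the vinyl member, -62.7 kcal/mol.

Does the barrier go along with the O1-C7 distance at the transition state?

In this pair the lower barrier in electronic energy above the separated molecules at ωB97M-V/def2-TZVP//B3LYP-D3(BJ)/def2-SVP in the gas phase goes with the shorter O1-C7 distance at the transition state.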